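Frontier orbitals are the place to start, for the two molecules of this step: `O=[C:6]=[C:3](F)F.N#CC[C:1]#[CH:5]>>N#CC[C:1]1=[CH:5][C:3](F)(F)[C:6]1=O`. Partner A is `O=[C:6]=[C:3](F)F`, which bears C3 and C6, and partner B is `[CH:5]#[C:1]CC#N`, which bears C1 and C5. Partner A has the HOMO of partner A at -6.6 eV at B3LYP-D3(BJ)/def2-SVP and the LUMO of partner A at -2.8 eV at B3LYP-D3(BJ)/def2-SVP. Partner B has the HOMO of partner B at -8.1 eV at B3LYP-D3(BJ)/def2-SVP and the LUMO of partner B at 0.0 eV at B3LYP-D3(BJ)/def2-SVP. Which pairing of a filled orbital with an empty one is the closer? The gap from the HOMO of partner B to the LUMO of partner A at B3LYP-D3(BJ)/def2-SVP, 5.3 eV, is smaller than the gap from the HOMO of partner A to the LUMO of partner B at B3LYP-D3(BJ)/def2-SVP, 6.6 eV.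

The step drawn here, read from left to right, is a [2+2] cycloaddition of a ketene with an alkyne to a cyclobutenone.

What has to change in the drawn structures? Two bonds form, C3-C5 and C6-C1. C3 carries two fluorine atoms and is joined by a double bond to C6, which carries the oxygen. C5 is the alkyne end with the hydrogen, and C1 carries a methylene group bearing the cyano group. In the product, `N#CC[C:1]1=[CH:5][C:3](F)(F)[C:6]1=O`, C3-C6 drops to a single bond and C1-C5 to a double bond. That product holds a four-membered carbon ring.

Do the two new bonds grow in step, or does one of them run ahead? The saddle point, with a single imaginary frequency of 339i cm-1, has lengths of 2.76 Å for C3-C5 and 1.95 Å for C6-C1 at the transition state. For scale, the finished ring has a C3-C5 distance of 1.52 Å at the product end of the path and a C6-C1 distance of 1.50 Å.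

How far has each bond come in electronic terms? By bond order is meant the Wiberg bond order in the IAO basis, by charge the IAO charge, at B3LYP-D3(BJ)/def2-SVP. The optimised saddle point has a bond order of 0.35 for C6-C1 at the transition state and a bond order of 0.10 for C3-C5. C6-C1 has made 35% of its change in bond order, and C3-C5 has made 11% of its change in bond order. The bonds of the two starting molecules stand at a bond order of 1.46 for C3-C6 and a bond order of 2.48 for C1-C5.

Where between the two ends of the path does this point lie? On average the two forming bonds stand at 23% of their change in bond order, and this is an early transition state.

What is the sequence along the whole path? Along the path C6-C1 changes before C3-C5. The path runs in two stages through a single transition state, with no minimum between them. The motion through the saddle point carries the same imbalance: C6-C1 makes up 97% of the stretching of the two forming bonds in the imaginary mode, and C3-C5 makes up 3% of the stretching of the two forming bonds in the imaginary mode.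

Which partner gives electrons to the other on the way up? Partner B has given up 0.18 e of charge at the transition state, and partner A has taken up 0.18 e of charge at the transition state.

How high is the climb to this structure? The level is ωB97M-V/def2-TZVP//B3LYP-D3(BJ)/def2-SVP in the gas phase, the energies are given in electronic energy and a barrier is counted from the separated molecules, unless something else is named. The calculation gives a barrier of 10.1 kcal/mol above the separated molecules, in electronic energy at ωB97M-V/def2-TZVP//B3LYP-D3(BJ)/def2-SVP in the gas phase.

And where does the step end, once the ring has closed? The computed end point is a reaction energy that comes to -74.4 kcal/mol between the separate, relaxed molecules of the two sides, in electronic energy at ωB97M-V/def2-TZVP//B3LYP-D3(BJ)/def2-SVP in the gas phase.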